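`c1coc([C:7](CCC/[CH:4]=[CH:9]/[CH:6]=[CH2:5])=[CH2:2])n1`

An oxazole ring sits on C7 in the reaction as drawn, `c1coc([C:7](CCC/[CH:4]=[CH:9]/[CH:6]=[CH2:5])=[CH2:2])n1>>c1coc([C@:7]23CCC[C@@H:4]2[CH:9]=[CH:6][CH2:5][CH2:2]3)n1`, joined through its carbon between oxygen and nitrogen. The step drawn here, read from left to right, is an intramolecular Diels-Alder reaction.

The reactant `[CH2:5]=[CH:6]/[CH:9]=[CH:4]/CCC[C:7](=[CH2:2])c1ncco1` is an open chain with the oxazole as its one ring. C7 carries three things: the oxazole ring, a double bond to the methylene carbon C2, and a tether of three methylene groups. That tether ends at C4, which bears one hydrogen and is one end of the diene C4, C9, C6, C5; the other end, C5, is a methylene end. The product `[CH:6]1=[CH:9][C@H:4]2CCC[C@:7]2(c2ncco2)[CH2:2][CH2:5]1` has a six-membered ring of C7, C2, C5, C6, C9 and C4, and a five-membered ring of C7, C4 and the three tether carbons. The two rings share C4-C7, and the oxazole stays attached as a third ring on C7. C5-C2 and C4-C7 are the two new bonds. C2-C7, C5-C6 and C9-C4 each drop to a single bond. C6-C9 rises to a double bond. In the product, C7 carries the oxazole ring and no hydrogen, and C4 carries one hydrogen at the ring fusion.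

One set of geometries, optimised at B3LYP-D3(BJ)/def2-SVP, serves both levels; each reaction energy is taken between the reactant and the product, each at its lowest located minimum; the comparison is of electronic energies in the gas phase. This step's reaction energy reads -25.7 kcal/mol at B3LYP-D3(BJ)/def2-SVP and -30.5 kcal/mol at ωB97M-V/def2-TZVP, a shift of -4.8 kcal/mol. For this class (360 counted steps), the same change of level shifts the reaction energy by -3.7 kcal/mol in the median, by -4.9 kcal/mol to -2.0 kcal/mol in eight of ten; this step is among those counted and lies inside that span. Given a further step of the class, take 3.7 kcal/mol off its reaction energy at B3LYP-D3(BJ)/def2-SVP to estimate the one at ωB97M-V/def2-TZVP, with a margin of 1.7 kcal/mol (how far that span reaches from its median); such a margin covers the move from one level to the other and says nothing of the error left at the second. Applied to this step, the rule turns -25.7 kcal/mol into -29.4 kcal/mol (less 3.7 kcal/mol); the value computed at ωB97M-V/def2-TZVP is -30.5 kcal/mol, 1.1 kcal/mol away, inside the margin.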